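Notes on this one, so I can rebuild it later: `COC[C:8]1=[CH:1][C@@H:6]2O[C@H:5]1[CH:4]=[CH:7]2>>COC[c:8]1[cH:1][cH:6]o[cH:5]1.[CH:7]#[CH:4]`.

C6-C7 and C5-C4 have to break. No bond forms between atoms that start apart; everything else is a change of order among atoms already bonded. C6-C1 rises to a double bond, C8-C5 rises to a double bond, C1-C8 drops to a single bond, and C4-C7 rises to a triple bond. The methoxymethyl group stands on C8 and stays on the ring throughout. The ring oxygen bridges C5 and C6, and the five-membered ring of C5, the oxygen, C6, C1 and C8 is the ring of `COCc1ccoc1`, while C4 and C7 leave as `C#C`.

The step drawn here, read from left to right, is a retro-Diels-Alder loss of an alkyne from a 7-oxanorbornadiene to a furan.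

The saddle point and the minima on both sides were optimised at B3LYP-D3(BJ)/def2-SVP, and every other level below is a single point on those geometries. Open questions: how high is the saddle point above the reactant, what does the whole step cost, and how far do those two numbers differ from level to level? Convention for these notes: the level is B3LYP-D3(BJ)/def2-SVP in the gas phase and the energies are given in electronic energy, unless something else is named; a barrier is counted from the reactant at its lowest located minimum.

Start with the level of the geometries. The calculation gives a 37.1 kcal/mol barrier in electronic energy above the reactant at its lowest located minimum at B3LYP-D3(BJ)/def2-SVP in the gas phase. The overall step carries a reaction energy in electronic energy between the separate, relaxed molecules of the two sides at B3LYP-D3(BJ)/def2-SVP in the gas phase that comes to 15.0 kcal/mol.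

Now the single points, one level after another, beginning with B3LYP/6-31G(d). The saddle point comes out with a 39.0 kcal/mol barrier in electronic energy above the reactant at its lowest located minimum at B3LYP/6-31G(d)//B3LYP-D3(BJ)/def2-SVP in the gas phase. For the two sides of the step there is a reaction energy in electronic energy between the separate, relaxed molecules of the two sides at B3LYP/6-31G(d)//B3LYP-D3(BJ)/def2-SVP in the gas phase that comes to 12.7 kcal/mol. Going from B3LYP-D3(BJ)/def2-SVP to B3LYP/6-31G(d)//B3LYP-D3(BJ)/def2-SVP, in electronic energy in the gas phase, raises the barrier, counted from the reactant at its lowest located minimum, by 1.9 kcal/mol.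

Next functional on my list: M06-2X/def2-TZVP. Here the step has a 38.4 kcal/mol barrier in electronic energy above the reactant at its lowest located minimum at M06-2X/def2-TZVP//B3LYP-D3(BJ)/def2-SVP in the gas phase. Its overall energy is a reaction energy in electronic energy between the separate, relaxed molecules of the two sides at M06-2X/def2-TZVP//B3LYP-D3(BJ)/def2-SVP in the gas phase that comes to 12.3 kcal/mol. Going from B3LYP-D3(BJ)/def2-SVP to M06-2X/def2-TZVP//B3LYP-D3(BJ)/def2-SVP, in electronic energy in the gas phase, raises the barrier, counted from the reactant at its lowest located minimum, by 1.3 kcal/mol.

Then the pair that shares one functional and differs in basis set. The first of the pair yields a 43.8 kcal/mol barrier in electronic energy above the reactant at its lowest located minimum at ωB97X-D/def2-SVP//B3LYP-D3(BJ)/def2-SVP in the gas phase, and the overall step stands at a reaction energy in electronic energy between the separate, relaxed molecules of the two sides at ωB97X-D/def2-SVP//B3LYP-D3(BJ)/def2-SVP in the gas phase that comes to 19.3 kcal/mol. Going from B3LYP-D3(BJ)/def2-SVP to ωB97X-D/def2-SVP//B3LYP-D3(BJ)/def2-SVP, in electronic energy in the gas phase, raises the barrier, counted from the reactant at its lowest located minimum, by 6.7 kcal/mol. The second of the pair yields a 42.4 kcal/mol barrier in electronic energy above the reactant at its lowest located minimum at ωB97X-D/def2-TZVP//B3LYP-D3(BJ)/def2-SVP in the gas phase, and the overall step stands at a reaction energy in electronic energy between the separate, relaxed molecules of the two sides at ωB97X-D/def2-TZVP//B3LYP-D3(BJ)/def2-SVP in the gas phase that comes to 14.9 kcal/mol. Going from B3LYP-D3(BJ)/def2-SVP to ωB97X-D/def2-TZVP//B3LYP-D3(BJ)/def2-SVP, in electronic energy in the gas phase, raises the barrier, counted from the reactant at its lowest located minimum, by 5.4 kcal/mol.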